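The forecaster could see the drawn structures, the list of bonds that change, and the level and medium of the calculation to come. No energy, no length and no bond order lay before it.

What do the structures show? In the pairing, partner A is `[CH2:8]=[NH+:5][CH-:4]CO`, which bears C4, N5 and C8, and partner B is `N[CH:3]=O`, which bears H3 and C3. C4 carries a formal negative charge and a hydroxymethyl group, N5 a formal positive charge, and C8 is a methylene end. On the other molecule C3 carries H3, an amino group and the carbonyl oxygen. C3-H3 breaks, C4-H3 forms and C8-C3 forms, and the product is an open chain without formal charges. The whole change reads `OC[CH-:4][NH+:5]=[CH2:8].N[CH:3]=O>>N[C:3](=O)[CH2:8][NH:5][CH2:4]CO`. At the transition state the reacting atoms C4, N5, C8, C3 and H3 form a ring of five atoms.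

How would the change run? The forecaster pictured C4 pulling H3 away from C3 as a proton. It reasoned that C3 would take on negative charge as H3 left, and that C8 would capture C3 in the same event. The amino and carbonyl groups were expected to steady that developing charge on C3.

Where on the path would the saddle point lie? The forecaster reasoned that the charged starting molecule lies high in energy and that the product has all charges quenched. The step should therefore release much energy, and the transition state was expected to come early. The bond from C3 to H3 should then be only somewhat stretched, and the new carbon-carbon bond should still be long.

How high would the barrier be? The forecaster thought that an activated formyl hydrogen meeting a reactive partner should keep the barrier moderate. It argued that aligning a small molecule with one particular bond to hydrogen would keep the barrier clear of zero.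

Now the calculation, beginning with the geometry of the breaking bond. The optimised path starts with C3-H3 at 1.12 Å at the reactant end of the path, and the saddle point has C3-H3 at 1.29 Å at the transition state. On this length, the forecast of 1.30 Å for C3-H3 came out 0.01 Å too long, which counts as a hit.

What of the carbon-carbon bond? The saddle point shows C8-C3 at 2.11 Å, and the path ends with C8-C3 at 1.54 Å at the product end of the path. The blind forecast of 2.30 Å for C8-C3 at the transition state came out 0.19 Å too long.

The hydrogen has a second partner in C4. The computed structure has C4-H3 at 1.58 Å, against C4-H3 at 1.12 Å at the product end of the path.

How far have the bonds come? A convention is needed here: the charges are IAO charges and the bond orders are of Wiberg's kind, in the IAO basis, at B3LYP-D3(BJ)/def2-SVP. By that count, the three forming and breaking bonds have made 37% of their change in bond order on average at the transition state. The course of the path is also settled: along the path the bonds change in one stage. As to the place of the saddle point, the blind forecast that the transition state would be early holds: this is an early transition state.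

What does the climb cost? For the energies, barriers are counted from the separated molecules; unless something else is named they are given in electronic energy, in the gas phase, at ωB97M-V/def2-TZVP//B3LYP-D3(BJ)/def2-SVP. At the level of the geometry, the 24.5 kcal/mol of electronic energy to distort partner A, the 18.3 kcal/mol of electronic energy to distort partner B and the electronic interaction energy of -29.3 kcal/mol between them add up to the barrier of 13.5 kcal/mol in electronic energy above the separated molecules at B3LYP-D3(BJ)/def2-SVP in the gas phase. The calculation then gives a barrier in electronic energy above the separated molecules at ωB97M-V/def2-TZVP//B3LYP-D3(BJ)/def2-SVP in the gas phase that comes to 16.3 kcal/mol. Against that number, the blind forecast of 22.0 kcal/mol for the barrier in electronic energy above the separated molecules at ωB97M-V/def2-TZVP//B3LYP-D3(BJ)/def2-SVP in the gas phase came out 5.7 kcal/mol too high.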